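In `C[Si](C)(C)[C:5](=[O:8])[CH:6]=[C:10]=[O:7]` a trimethylsilyl group sits on C5, the carbon that also carries the carbonyl oxygen O8. C5 is bonded to C6, which bears one hydrogen, and C6 is doubly bonded to C10, the ketene carbon, which in turn is doubly bonded to O7. The other molecule, `[CH:3]#[CH:4]`, bears one hydrogen on each of its two carbons, C3 and C4, joined by a triple bond. The step as drawn is `C[Si](C)(C)[C:5](=[O:8])[CH:6]=[C:10]=[O:7].[CH:3]#[CH:4]>>C[Si](C)(C)[c:5]1[o:8][cH:3][cH:4][c:10](=[O:7])[cH:6]1`. The step drawn here, read from left to right, is a [4+2] cycloaddition of an alpha-oxoketene with an alkyne to a 4H-pyran-4-one.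

The atoms O8, C5, C6 and C10 make up the chain that takes up the alkyne, with O8 and C10 as its two ends. The silyl group stands outside that chain on C5, and O7 stands outside it on C10. Two bonds form: O8-C3 joins the carbonyl oxygen to one alkyne carbon, and C10-C4 joins the ketene carbon to the other. Along the chain, O8-C5 drops to a single bond. C5-C6 rises to a double bond. C6-C10 drops to a single bond. C3-C4, a triple bond in the alkyne, is drawn as a double bond in the product. The new ring in `C[Si](C)(C)[c:5]1[cH:6][c:10](=[O:7])[cH:4][cH:3][o:8]1` is six-membered and holds O8 between C5 and C3. The silyl group stays on C5, O7 stands on C10 as the ring's carbonyl oxygen, and C3, C4 and C6 each keep their hydrogen.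

Barriers from the separated molecules, in electronic energy, in the gas phase, on geometries optimised at B3LYP-D3(BJ)/def2-SVP. 13.7 kcal/mol at B3LYP-D3(BJ)/def2-SVP, 21.7 kcal/mol at ωB97M-V/def2-TZVP: this step's barrier moves by +8.0 kcal/mol between the two. The 127 steps of its class computed alike show +7.4 kcal/mol in the median for that change, eight of ten between +6.1 kcal/mol and +8.2 kcal/mol: this step lies inside that span. Add the class's median to a barrier at B3LYP-D3(BJ)/def2-SVP: in eight of ten or more of these steps the sum lay within 1.3 kcal/mol of the barrier at ωB97M-V/def2-TZVP; on a next step of the class allow for as much. For this step the sum is 21.1 kcal/mol and the barrier at ωB97M-V/def2-TZVP 21.7 kcal/mol: 0.6 kcal/mol apart, within the allowance; without the median added the miss is 8.0 kcal/mol; this step is one of the 127 steps counted.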